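As drawn, the reactant `O[CH:3]1[NH:9][NH:1][CH2:2][CH:4]1O` is a saturated ring of five atoms in which two nitrogens, N9 and N1, stand side by side. C3 is bonded to N9 and carries a hydroxyl group. C4 is the ring neighbour of C3 and carries the second hydroxyl group. C2 is a methylene carbon between C4 and N1. The products are `[H]/[N:1]=[NH+:9]/[CH-:3]O`, which keeps N1, N9 and C3 with its hydroxyl group and is drawn with a positive formal charge on N9 and a negative one on C3, and `O[CH:4]=[CH2:2]`, which keeps C4, its hydroxyl group and C2. Two ring bonds are given up: C3-C4 breaks and C2-N1 breaks. C4-C2 and N1-N9 each rise to a double bond. The reacting atoms form a ring of five atoms at the transition state, and no outside reagent takes part.

What would one expect from these structures alone? The forecaster reasoned that C3-C4 lies between two carbons that each bear a hydroxyl group. It reasoned further that the lone pair on N9 could support the charge developing at C3. The forecaster concluded that this carbon-carbon bond should be the easier one to stretch, so that C3-C4 would lengthen first and C2-N1 would follow. The path was therefore expected to run in two stages through a single transition state. The forecaster judged both fragments to be costly relative to the closed ring, so the transition state should come late. It argued that two sigma bonds would be traded for pi bonding and separated charge, so the barrier should be large.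

To follow the bonds a convention is needed: the bond orders are of Wiberg's kind, in the IAO basis and the charges are IAO charges. For the energies, what follows is electronic energy at B3LYP-D3(BJ)/def2-SVP in the gas phase wherever nothing else is named, with each barrier counted from the minimum at the reactant end of the path.

The place to look is the middle of the stretch, where the two breaking bonds can be set side by side: 50% into the stretch of the path in which the bonds change, the electronic energy at B3LYP-D3(BJ)/def2-SVP in the gas phase stands at 52.0 kcal/mol above the minimum at the reactant end of the path; C3-C4 is 2.20 Å long (bond order 0.38), C2-N1 is 2.18 Å long (0.42). On the sequence: the blind forecast that C3-C4 would change before C2-N1 along the path does not hold: along the path C3-C4 and C2-N1 change together. On the shape of the path: the forecast that the path would run in two stages does not hold: along the path the bonds change in one stage.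

Where does the summit stand relative to this point? The calculation finds that the transition state lies at 56% of the stretch of the path in which the bonds change, and at the transition state, C3-C4 and C2-N1 are about equally far along. On the position of the summit: the blind forecast that the transition state would be late holds: judged by how far the bond changes have come, the transition state is late.

The climb from the ring to that summit comes out in the calculation as a 52.5 kcal/mol barrier in electronic energy above the minimum at the reactant end of the path at B3LYP-D3(BJ)/def2-SVP in the gas phase. On the same geometries the second functional gives a 62.6 kcal/mol barrier in electronic energy above the minimum at the reactant end of the path at ωB97M-V/def2-TZVP//B3LYP-D3(BJ)/def2-SVP in the gas phase. On the height: the blind forecast of 44.0 kcal/mol for the barrier in electronic energy above the minimum at the reactant end of the path at B3LYP-D3(BJ)/def2-SVP in the gas phase came out 8.5 kcal/mol too low.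

What remains to inspect is the far end of the stretch, with the two fragments standing apart and the two former ring bonds as the quantities to read: 100% into the stretch of the path in which the bonds change, the electronic energy at B3LYP-D3(BJ)/def2-SVP in the gas phase stands at 45.4 kcal/mol above the minimum at the reactant end of the path; C3-C4 is 2.75 Å long (bond order 0.05), C2-N1 is 2.77 Å long (0.06).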